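One group is all that separates the two reactions on the board today. The alkene `C/C=C\C(F)(F)F` carries a trifluoromethyl group, and the alkene `C/C=C\CC#N` carries a cyanomethyl group in the same place. Both meet the same partner, `CC1=[N+]([O-])CCC1`. That partner is a five-membered ring with a positive nitrogen and a negative oxygen on that nitrogen.

Now follow the atoms through the labelled trifluoromethyl reaction: `C[C:8]1=[N+:1]([O-:5])CCC1.C/[CH:9]=[CH:6]\C(F)(F)F>>C[C@@:8]12CCC[N:1]1[O:5][C@H:9](C)[C@@H:6]2C(F)(F)F`. Where does the change sit? You can read it off the labels: the varied group hangs on C6, and C6 is an atom that gains a bond. Two bonds form, C8-C6 and O5-C9. C9, the neighbour of C6, carries a methyl group in both members and gains the other new bond. C8-N1 drops to a single bond, and C6-C9 drops to a single bond too.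

What do you want to know at this point? Three things. What happens to the barrier when one group replaces the other? How do the new bonds and the charges on C6 and C9 respond at the transition state? And where does the step end?

Let us take the barrier. Energies are given in electronic energy at ωB97M-V/def2-TZVP//B3LYP-D3(BJ)/def2-SVP in the gas phase and a barrier is counted from the separated molecules, unless something else is named. Each member's transition state is the endo one; the exo paths are not compared here. For our pair, from the trifluoromethyl member to the cyanomethyl member the barrier in electronic energy above the separated molecules at ωB97M-V/def2-TZVP//B3LYP-D3(BJ)/def2-SVP in the gas phase goes up by 4.9 kcal/mol, from 9.9 kcal/mol to 14.8 kcal/mol.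

Now look inside the two transition states, and judge for yourself what you make of them. Where on the path do they stand? The transition state is central in both members. To read the bonds and atoms you need one convention: the charges are IAO charges and the bond orders are of Wiberg's kind, in the IAO basis, at B3LYP-D3(BJ)/def2-SVP.

The change sits on C6. The bond to ask about now is C8-C6, and then O5-C9. How far has each come in the two members? The two members are about the same in the share of its change in bond order that C8-C6 has made, the share of its change in bond order that O5-C9 has made, the charge on C8 and the charge on O5, all at the transition state. Within the cyanomethyl member, how do the two new bonds stand against each other? O5-C9 and C8-C6 are about equally far along at the transition state of the cyanomethyl member.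

That leaves the two alkene carbons. What about C6, the atom with the varied group? The charge on C6 at the transition state of the cyanomethyl member, -0.22 e, is more positive than that at the transition state of the trifluoromethyl member, -0.30 e. And C9, its neighbour with the methyl group? The charge on C9 at the transition state of the trifluoromethyl member, -0.01 e, is more positive than that at the transition state of the cyanomethyl member, -0.04 e.

Our last question: where does the step end? Each product holds two rings sharing the bond C8-N1. The reaction energy in electronic energy between the separate, relaxed molecules of the two sides at ωB97M-V/def2-TZVP//B3LYP-D3(BJ)/def2-SVP in the gas phase for the trifluoromethyl member, -31.3 kcal/mol, and that for the cyanomethyl member, -31.3 kcal/mol, are about the same.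

Take one more view of the barriers, now from the calculation that supplied the geometries. The barrier in electronic energy above the separated molecules at B3LYP-D3(BJ)/def2-SVP in the gas phase for the cyanomethyl member, 10.0 kcal/mol, is higher than that for the trifluoromethyl member, 4.2 kcal/mol.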